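Student: How high is the barrier when the formyl group in `CC1=C(C)N1C=O` moves from nitrogen to the ring carbon next to it, and what does the transition state look like?

Tutor: Let me start where a forecaster started who had only the drawn structures. The forecaster thought that the starting ring would be very high in energy, since it holds a lone pair and a double bond in one small cycle. It reasoned that the pull of the formyl carbonyl on that lone pair could do nothing to rescue the ring. The forecaster judged that the product should be an ordinary cyclic imine, so the step should run strongly toward it. From that the forecaster inferred that the transition state would look like the starting material. The bond from nitrogen to the formyl carbon was expected to have stretched only slightly there, and the new bond to carbon was expected to be still long. The forecaster argued that an acyl group should migrate readily, because its carbonyl carbon could take up electron density while the new bond forms. So the climb was expected to be low and the transition state was expected to be early.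

Now read the structures yourself. The whole change is `C[C:6]1=[C:4](C)[N:2]1[CH:9]=O>>C[C:6]1=[N:2][C:4]1(C)[CH:9]=O`. The formyl carbon C9 sits on N2 in the starting ring. N2-C9 breaks and C4-C9 forms, so N2, C4 and C9 make a ring of three atoms at the transition state. In the drawn product, `C[C:6]1=[N:2][C:4]1(C)[CH:9]=O`, N2-C6 rises to a double bond and C4-C6 drops to a single bond.

What does the geometry of the saddle point look like? The calculation gives 1.90 Å for C4-C9 and 1.58 Å for N2-C9 at the transition state. For reference, it puts N2-C9 at 1.40 Å at the reactant end of the path, and it puts C4-C9 at 1.49 Å at the product end of the path. A word on terms: by bond order is meant the Wiberg bond order in the IAO basis, by charge the IAO charge, at B3LYP-D3(BJ)/def2-SVP. On that scale the two forming and breaking bonds have made 41% of their change in bond order on average at the transition state. As for the course of the path, along the path the bonds change in one stage.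

Now the energies, and a convention for them: what follows is electronic energy at ωB97M-V/def2-TZVP on geometries from B3LYP-D3(BJ)/def2-SVP in the gas phase wherever nothing else is named, with each barrier counted from the minimum at the reactant end of the path. The calculation finds a reaction energy of -26.7 kcal/mol in electronic energy between the minima at the two ends of the path at ωB97M-V/def2-TZVP//B3LYP-D3(BJ)/def2-SVP in the gas phase. For the climb, the same saddle point gives a barrier in electronic energy above the minimum at the reactant end of the path in the gas phase of 35.1 kcal/mol at B3LYP-D3(BJ)/def2-SVP, 37.9 kcal/mol at M06-2X/def2-TZVP and 34.5 kcal/mol at ωB97M-V/def2-TZVP.

That leaves the guesses, one at a time. On the height: the blind forecast of 12.0 kcal/mol for the barrier in electronic energy above the minimum at the reactant end of the path at ωB97M-V/def2-TZVP//B3LYP-D3(BJ)/def2-SVP in the gas phase came out 22.5 kcal/mol too low. On the forming bond: the blind forecast of 2.10 Å for C4-C9 at the transition state came out 0.20 Å too long. On the breaking bond: the forecast of 1.68 Å for N2-C9 came out 0.10 Å too long, which counts as a hit. On the place of the saddle point along the path: the blind forecast that the transition state would be early does not hold: this is a central transition state.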